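Notes for later, on one step. Start at the reactant end of the path, with every bond still as drawn: `COC(=O)[C@@H]1C[C@@H:1]2[C:4](C(=O)OC)=[CH:2][C@H:3]1[C:5](=O)[O:9]2>>COC(=O)[C@@H]1C[CH:1]=[C:4](C(=O)OC)[CH:2]=[CH:3]1.O=[C:5]=[O:9]`. The step drawn here, read from left to right, is a retro-Diels-Alder loss of carbon dioxide from the bicyclic adduct of a 2-pyrone and an alkene.

So what is there at the start? The reactant is a bicycle. C1 and C3 are its bridgeheads, each carrying one hydrogen, and three bridges of two atoms each run between them. One bridge is the carbon-carbon double bond between C4 and C2, with C4 attached to C1 and C2 attached to C3. The second is the cyclic ester link: C3 is bonded to the carbonyl carbon C5, C5 to the ring oxygen O9, and O9 to C1. The third is a saturated stretch of two carbons: a methylene group on C1, and on C3 a ring carbon bearing one hydrogen and a methyl ester group.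

Now the groups at the reacting atoms. C4 carries a methyl ester group, and C2 carries a hydrogen. One ester therefore sits directly on the double bond, at the end next to C1. The other sits one atom away from C3, on a saturated carbon that is drawn alike on both sides. C5 also has its own double-bonded oxygen, which ends up as the second oxygen of carbon dioxide.

Then the change. Two bonds break in this step: C3-C5, between one bridgehead and the carbonyl carbon, and C1-O9, between the other bridgehead and the ring oxygen. These are the two links that tie the ester bridge to the rest of the bicycle. With them gone, C5 and O9 leave as carbon dioxide, `O=[C:5]=[O:9]`. O9-C5 rises to a double bond, so the departing molecule has two carbon-oxygen double bonds.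

In what remains, C2-C4 drops to a single bond, C3-C2 rises to a double bond and C4-C1 rises to a double bond. The ring left behind, `COC(=O)[C:4]1=[CH:1]C[C@@H](C(=O)OC)[CH:3]=[CH:2]1`, is six-membered and all carbon, and its two double bonds are joined through one single bond. The ester on C4 now stands on the double bond that reaches C1, and the methylene group is attached to C1. One molecule goes in and two come out.

Energies are electronic, at B3LYP-D3(BJ)/def2-SVP in the gas phase, counted from the minimum at the reactant end of the path; how far a bond has come means the share made of its change in Wiberg bond order between the path's two ends. This step's barrier is 30.9 kcal/mol and its reaction energy -7.1 kcal/mol. At the saddle point C3-C5 measures 1.82 Å (bond order 0.55) and C1-O9 measures 2.16 Å (bond order 0.27). The 246 steps of its class, computed alike, have a median of 54% for how far the two breaking bonds have come at the saddle point, and eight of ten lie between 53% and 55%; here it is 55% on the mean: this step lies at the upper edge of that span, within a point of its end. Up to a reaction energy of -9.5 kcal/mol, their median, these steps make up the more downhill half, with saddle points at a median of 54%; the other half at 54%: within a point of each other: in this class the two halves do not part; this step is of the less downhill half. Three classes, computed alike and ordered by their median reaction energies, each with that median and, behind it, the median of how far the bonds have come at its saddle points: a 1,3-dipolar cycloaddition of a nitrile ylide to an imine, 35 steps: -56.2 kcal/mol, 26%; this step's class, 246 steps: -9.5 kcal/mol, 54%; a 1,3-borotropic shift of an allylboron compound, 155 steps: +4.5 kcal/mol, 54%. Over the steps of this step's class the bond in C3-C5's place is the further along at the saddle point in 0 of every 100, the one in C1-O9's place in 100; in 0 the two are level or no call can be made; in this step C1-O9 is the further along. In this step's class the bonds have come within one point of the class's median in eight of ten or more of the steps: so much to allow for on a next step of the class.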